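What sits at the reacting atoms of `C[CH:6](C)[N+:4](=C(N)N)[O-:8]>>C[CH:6](C)[O:8][N:4]=C(N)N`? An isopropyl group stands on a positively charged nitrogen, and that nitrogen also carries an oxygen and a carbon with two amino groups. In this step, as in every member of its class, a carbon-oxygen bond forms and a carbon-nitrogen bond breaks; the members are steps that start from one molecule, all from a public data set and recomputed here. For the class it counts which bonds change and which of them share an atom, nothing else in the molecule; no member has more than 10 non-hydrogen atoms.

Which atoms react here? There are three: C6, N4 and O8. In the reactant, C6 is the central carbon of the isopropyl group. It bears two methyl groups and one hydrogen, and its fourth bond goes to N4.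

What surrounds N4 and O8 in the reactant? N4 bears the formal positive charge and has three neighbours: C6, O8 and the carbon with the two amino groups, to which it is double-bonded. O8 is bonded to N4 alone and bears the formal negative charge, which leaves the molecule neutral as a whole.

Which bonds change? C6-N4 breaks and C6-O8 forms, both in the same step. The two bonds share C6, and the atoms at their other ends, N4 and O8, are bonded to each other in the reactant.

What is new in the product `C[CH:6](C)[O:8][N:4]=C(N)N`? The new bond is C6-O8, which places the isopropyl group on O8. N4 now has two neighbours, and both formal charges are gone.

B3LYP-D3(BJ)/def2-SVP for energies, geometries and harmonic frequencies alike, an ideal gas at 298.15 K and 1 atm; in this class one molecule passes through the saddle point, and barriers count from the minimum at the reactant end of the path. The Gibbs free energy of activation is the electronic barrier plus the changes in zero-point energy and thermal enthalpy, plus the entropy term, which is minus the temperature times the change in entropy. This step's barrier goes from 64.0 kcal/mol in electronic energy to 62.2 kcal/mol in free energy: by -1.8 kcal/mol. Four in five of 137 counted steps of the class show a correction from -3.4 kcal/mol to -0.6 kcal/mol, median -2.3 kcal/mol; this step's correction lies inside that range. For a further step of the class: its electronic barrier less 2.3 kcal/mol, margin 1.7 kcal/mol: enough in at least four of five counted steps. What the median correction gives here, 61.7 kcal/mol, misses the computed 62.2 kcal/mol by 0.5 kcal/mol: inside the margin.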